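Start with the drawing. The tert-butoxy member is `CC(C)(C)O[C:9](=[CH2:8])[CH2:3][S:5][C:6]#[N:2]` and the formyl member is `O=C[C:9](=[CH2:8])[CH2:3][S:5][C:6]#[N:2]`: same skeleton, one group different, and that group sits on C9. The tert-butoxy group binds C9 through oxygen, the formyl group through its carbon. C9 also carries the double bond to C8 and the single bond to C3. S5 hangs on C3, C6 hangs on S5, and N2 is the triple-bonded end on C6.

The step as drawn, for the tert-butoxy member: `CC(C)(C)O[C:9](=[CH2:8])[CH2:3][S:5][C:6]#[N:2]>>CC(C)(C)O[C:9]([CH2:8][N:2]=[C:6]=[S:5])=[CH2:3]`. N2-C8 forms and S5-C3 breaks. C9-C8 drops to a single bond and C3-C9 rises to a double bond, while N2-C6 drops to a double bond and S5-C6 rises to a double bond. The reacting atoms N2, C6, S5, C3, C9 and C8 form a ring of six atoms at the transition state. The varied group stands next to both C3 and C8, the two carbons that swap partners, and on neither bond that forms or breaks.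

From the structures the forecaster reasoned that the tert-butoxy group would act as a strong pi donor. The forecaster expected that group to stabilize positive character on the allyl unit and to loosen S5-C3. It reasoned that the formyl group would pull electron density out of the allyl pi system. It also expected the conjugation of the formyl group with the double bond to be partly disrupted on the way to the transition state. The forecaster concluded that the formyl member should have the higher barrier. It expected a gap in favour of the tert-butoxy member, and it thought a group on the central carbon should act less strongly than one on a terminus.

The setting, unless another is named: electronic energy, ωB97M-V/def2-TZVP//B3LYP-D3(BJ)/def2-SVP, the gas phase; a barrier is measured from the reactant at its lowest located minimum. On which member comes out below the other, the blind forecast that the tert-butoxy member would have the lower barrier does not hold: the barrier in electronic energy above the reactant at its lowest located minimum at ωB97M-V/def2-TZVP//B3LYP-D3(BJ)/def2-SVP in the gas phase for the formyl member, 27.9 kcal/mol, is lower than that for the tert-butoxy member, 30.9 kcal/mol. The blind forecast of 3.0 kcal/mol for the gap by which the tert-butoxy member would lie below the other, both barriers taken in electronic energy above the reactant at its lowest located minimum at ωB97M-V/def2-TZVP//B3LYP-D3(BJ)/def2-SVP in the gas phase, came out 6.0 kcal/mol too large.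

With tert-butoxy in place of formyl on C9, the barrier in electronic energy above the reactant at its lowest located minimum at ωB97M-V/def2-TZVP//B3LYP-D3(BJ)/def2-SVP in the gas phase of the tert-butoxy member lies 3.0 kcal/mol above that of the formyl member. Beside it, the barrier in electronic energy above the reactant at its lowest located minimum at B3LYP-D3(BJ)/def2-SVP in the gas phase for the tert-butoxy member, 22.7 kcal/mol, is higher than that for the formyl member, 20.1 kcal/mol.

Now the two transition states, bond by bond. Charges are IAO charges and bond orders are Wiberg bond orders in the IAO basis, at B3LYP-D3(BJ)/def2-SVP. The group on C9 stands next to C3. The next bond to ask about is S5-C3. The share of its change in bond order that S5-C3 has made at the transition state of the formyl member, 60%, is smaller than that at the transition state of the tert-butoxy member, 69%. Then N2-C8, at the other end of the ring: the share of its change in bond order that N2-C8 has made at the transition state of the formyl member, 36%, and that at the transition state of the tert-butoxy member, 34%, are about the same. At the transition state of the formyl member, N2-C8 is less advanced than S5-C3, and at the transition state of the tert-butoxy member, N2-C8 is less advanced than S5-C3. Along the path, the transition state is central in both members.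

Now the charges around the ring, starting at the carbon that parts from sulfur. The charge on C3 at the transition state of the tert-butoxy member, -0.25 e, is more negative than that at the transition state of the formyl member, -0.20 e. On the sulfur itself, the charge on S5 at the transition state of the formyl member, 0.05 e, is more positive than that at the transition state of the tert-butoxy member, 0.00 e. At the nitrogen end, the charge on N2 at the transition state of the tert-butoxy member, -0.31 e, is more negative than that at the transition state of the formyl member, -0.28 e.

At the product end of the step, the reaction energy in electronic energy between the reactant and the product, each at its lowest located minimum at ωB97M-V/def2-TZVP//B3LYP-D3(BJ)/def2-SVP in the gas phase for the formyl member, -1.9 kcal/mol, is higher than that for the tert-butoxy member, -5.2 kcal/mol.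

One ring atom remains, the carbon that takes up nitrogen. The charge on C8 at the transition state of the tert-butoxy member, -0.19 e, is more negative than that at the transition state of the formyl member, -0.13 e.

Which way does the charge on C8 go with the barrier in this pair?

In this pair the lower barrier in electronic energy above the reactant at its lowest located minimum at ωB97M-V/def2-TZVP//B3LYP-D3(BJ)/def2-SVP in the gas phase goes with the less negative charge on C8 at the transition state.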